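On the board we have `Br[C:9]([CH:7]=[CH2:1])=[CH2:3].C1COC([CH:6]=[O:5])O1>>Br[C:9]1=[CH:7][CH2:1][C@@H:6](C2OCCO2)[O:5][CH2:3]1`: a bromine on C9 of the diene, and a dioxolane ring on C6, the carbonyl carbon of the aldehyde. That is the bromo member. For the methylsulfonyl member we write the methylsulfonyl group on C9 in place of the bromine, which gives the diene `C=CC(=C)S(C)(=O)=O`, and we keep the aldehyde `O=CC1OCCO1` as it stands.

Where does the group sit relative to the reacting atoms? Two bonds form, C1-C6 and C3-O5, and a ring of six atoms closes. C9 is the end of neither new bond. It stands directly next to C3, and it is also joined to C7. In the drawn product, C7-C9 has become a double bond, and C1-C7, C3-C9 and O5-C6 have each dropped to a single bond.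

The forecaster pictured the aldehyde as a weak dienophile that would depend on how electron-rich the diene is. The forecaster reasoned that bromine would donate lone-pair density into the diene and, mistakenly, that this would build density at C1, when such donation builds it at C3. The methylsulfonyl group should do the opposite and pull density out of the diene. The forecaster expected the bromo diene to have the lower barrier, and it guessed a size for the gap between the two members.

Unless the sentence names something else, read every energy as electronic energy at ωB97M-V/def2-TZVP on geometries from B3LYP-D3(BJ)/def2-SVP in the gas phase and every barrier as measured from the separated molecules. The blind forecast that the bromo member would have the lower barrier does not hold: the barrier in electronic energy above the separated molecules at ωB97M-V/def2-TZVP//B3LYP-D3(BJ)/def2-SVP in the gas phase for the bromo member, 20.9 kcal/mol, is higher than that for the methylsulfonyl member, 15.8 kcal/mol. As for the size of the gap, the blind forecast of 4.0 kcal/mol for the gap by which the bromo member would lie below the other, both barriers taken in electronic energy above the separated molecules at ωB97M-V/def2-TZVP//B3LYP-D3(BJ)/def2-SVP in the gas phase, came out 9.1 kcal/mol too large. Stated as one difference, the barrier in electronic energy above the separated molecules at ωB97M-V/def2-TZVP//B3LYP-D3(BJ)/def2-SVP in the gas phase of the methylsulfonyl member lies 5.1 kcal/mol below that of the bromo member.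

Now we look at each transition state in turn. In the bromo member and in the methylsulfonyl member alike, the reacting atoms form a ring of six atoms, and the approach is exo. By bond order is meant the Wiberg bond order in the IAO basis, at B3LYP-D3(BJ)/def2-SVP. How far have C1-C6 and C3-O5 come at that point? The two members are about the same in the mean share of their change in bond order that the two forming bonds have made, the share of its change in bond order that C1-C6 has made, the share of its change in bond order that C3-O5 has made and the synchronicity, all at the transition state. Along the path, the transition state is central in both members.

Where does the step end for each diene? The reaction energy in electronic energy between the separate, relaxed molecules of the two sides at ωB97M-V/def2-TZVP//B3LYP-D3(BJ)/def2-SVP in the gas phase for the methylsulfonyl member, -35.0 kcal/mol, is lower than that for the bromo member, -33.4 kcal/mol.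

We close with the barriers from the geometry calculation itself: the barrier in electronic energy above the separated molecules at B3LYP-D3(BJ)/def2-SVP in the gas phase for the methylsulfonyl member, 9.6 kcal/mol, is lower than that for the bromo member, 14.4 kcal/mol.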